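Question: for the shift that turns `NCC[C-]=[N+]=NO` into `C=C(CN)/N=N\O`, how high is the barrier, how long are the two changing carbon-carbon bonds at the saddle point, and where along the path does the saddle point lie?

The forecaster could see the two drawn structures, the list of bonds that change, and the method to be used; it could see no number of the calculation. The labelled reaction is `N[CH2:9][CH2:3][C-:7]=[N+:6]=[N:1]O>>N[CH2:9][C:7](/[N:6]=[N:1]\O)=[CH2:3]`. As drawn, the aminomethyl carbon C9 is bonded to C3 in the reactant and to C7 in the product. C9-C3 breaks and C9-C7 forms. C3 and C7 are neighbours, so the three reacting atoms make a ring of three atoms at the transition state. In the reactant C7 carries a formal negative charge and N6 a formal positive charge, while the product is drawn without formal charges and has an azo group with a hydroxyl group on N1.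

The forecaster reasoned that the migrating group would have to travel with its bonding pair. It reasoned that the negative charge density on the receiving carbon would have to be pushed out onto the nitrogen chain as the group arrives. The forecaster held that this coupling should make the shift harder than one to a truly electron-deficient carbon. Against that, the forecaster judged the uncharged conjugated product to be much more stable than the charge-separated reactant, and it thought that this drive would pull the barrier down. The barrier guess was expected to balance these two influences. For the geometry, the forecaster pictured a bridged three-centre arrangement with the migrating carbon about equally distant from both ends. Both bonds were expected to be stretched beyond a normal single bond. The forecaster thought the forming bond should be slightly the shorter of the two, in the mistaken belief that the energy released would pull the structure forward; by the Hammond postulate, a downhill step favours an earlier transition state. With that bridged arrangement in mind, the forecaster expected a central transition state.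

Now the calculation, geometry to begin with. The path starts with C9-C3 measuring 1.55 Å at the reactant end of the path and ends with C9-C7 measuring 1.53 Å at the product end of the path. At the saddle point the calculation gives 2.15 Å for C9-C7 and 2.27 Å for C9-C3 at the transition state. To judge how far each bond has changed a convention is needed: charges are IAO charges and bond orders are Wiberg bond orders in the IAO basis, at B3LYP-D3(BJ)/def2-SVP. The calculation gives C9-C7 with a bond order of 0.31 at the transition state and C9-C3 with a bond order of 0.32. In terms of progress, C9-C7 has covered 32% of the way to its product bond order, and C9-C3 has covered 68% of the way to its product bond order. For the pair, on average the two forming and breaking bonds stand at 50% of their change in bond order. The bond between the two ends of the shift appears as C7-C3 with a bond order of 1.53. As for the course of the path, the path has a single stage.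

The energies come next, and their convention is this: what follows is electronic energy at ωB97M-V/def2-TZVP on geometries from B3LYP-D3(BJ)/def2-SVP in the gas phase wherever nothing else is named, with each barrier counted from the minimum at the reactant end of the path. The calculation gives a barrier of 39.3 kcal/mol in electronic energy above the minimum at the reactant end of the path at ωB97M-V/def2-TZVP//B3LYP-D3(BJ)/def2-SVP in the gas phase. For the whole step it gives a reaction energy of -31.1 kcal/mol in electronic energy between the minima at the two ends of the path at ωB97M-V/def2-TZVP//B3LYP-D3(BJ)/def2-SVP in the gas phase.

The verdicts follow item by item. On the forming bond, the blind forecast of 1.95 Å for C9-C7 at the transition state came out 0.20 Å too short. On the breaking bond, the forecast of 2.05 Å for C9-C3 came out 0.22 Å too short. On the place of the saddle point, the blind forecast that the transition state would be central holds: the saddle point is central. On the energy, the blind forecast of 35.0 kcal/mol for the barrier in electronic energy above the minimum at the reactant end of the path at ωB97M-V/def2-TZVP//B3LYP-D3(BJ)/def2-SVP in the gas phase came out 4.3 kcal/mol too low.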